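`C[C@@:4](O)([N:7](O)O)[CH2:2][OH:8]`

Start with the four bonds to be made or broken, C2-N7, C4-O8, C2-O8 and C4-N7, in `C[C@@:4](O)([N:7](O)O)[CH2:2][OH:8]>>C[C:4](O)([OH:8])[CH2:2][N:7](O)O`. The bonds that change in this step: a carbon-nitrogen bond forms, a carbon-oxygen bond forms, a carbon-nitrogen bond breaks and a carbon-oxygen bond breaks; the members of its class, steps that start from one molecule, drawn from two public data sets and recomputed here, share this pattern. The class takes in which changing bonds share an atom and leaves out all else in a structure; in size the members go up to 10 non-hydrogen atoms. The reactant is a small open-chain molecule built on two neighbouring carbons, C4 and C2, joined directly to each other. C4 is a stereocentre as drawn: it carries a methyl group, a hydroxyl group, the nitrogen N7 and C2. N7 is a neutral nitrogen with two hydroxyl groups on it, and C4 is the one carbon attached to it. C2 is a methylene carbon with two hydrogens, and its remaining bond goes to O8, the oxygen of a primary alcohol. No atom in either structure carries a formal charge. C2-O8 breaks and C4-N7 breaks; C2-N7 forms and C4-O8 forms. At the saddle point the reacting atoms C2, O8, C4 and N7 make a ring of four atoms. The new bonds leave C4 with two hydroxyl groups on one carbon, beside its methyl group and C2, and it is no longer a stereocentre, while C2 now bears N7 and its two hydrogens. Counted from the minimum at the reactant end of the path: electronic energies, gas phase, geometries from B3LYP-D3(BJ)/def2-SVP throughout. At B3LYP-D3(BJ)/def2-SVP this step's barrier is 75.8 kcal/mol, at ωB97M-V/def2-TZVP 81.4 kcal/mol: a move by +5.6 kcal/mol. Over 107 steps of the class, computed alike, that change has a median of +1.4 kcal/mol; its middle eight tenths run from -1.9 kcal/mol to +6.9 kcal/mol: this step lies inside that span. The class moves by +1.4 kcal/mol in the median, by less than its allowance; on a single step the median may help or not; for a next step computed alike expect the barrier at ωB97M-V/def2-TZVP within 5.5 kcal/mol of its barrier at B3LYP-D3(BJ)/def2-SVP plus the class's median: the sum lay that near in eight of ten or more of the steps counted. For this step the sum of 75.8 kcal/mol and the median is 77.2 kcal/mol; the barrier at ωB97M-V/def2-TZVP is 81.4 kcal/mol, 4.2 kcal/mol away, within the allowance; without the median the distance is 5.6 kcal/mol. This step belongs to the 107 steps counted.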